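Reacting atoms and what sits on them, straight from the drawing: `O=C1CC[N+:3](=[CH2:6])[N-:8]1.Clc1ccccc1C[C:5]#[CH:1]>>O=C1CC[N:3]2[CH2:6][CH:1]=[C:5](Cc3ccccc3Cl)[N:8]12`. The step drawn here, read from left to right, is a 1,3-dipolar cycloaddition of an azomethine imine to an alkyne.

Left side, the azomethine imine `[CH2:6]=[N+:3]1CCC(=O)[N-:8]1`: a five-membered ring made of a carbonyl carbon, two methylene carbons and two nitrogens. N3 carries the formal plus charge and a double bond out of the ring to the methylene carbon C6. N8 carries the formal minus charge; it is bonded to N3 and to the carbonyl carbon. The partner is the terminal alkyne `[CH:1]#[C:5]Cc1ccccc1Cl`. C1 holds one hydrogen. C5 holds a methylene linker to a benzene ring, with chlorine on the ring carbon next to the one bearing that linker.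

Right side, `O=C1CC[N:3]2[CH2:6][CH:1]=[C:5](Cc3ccccc3Cl)[N:8]12`: a neutral structure with no formal charges. Two bonds are new: C6-C1 forms, and N8-C5 forms. C6-N3 drops to a single bond. C1-C5, triple on the left, is a double bond on the right. The new ring has five members, N3, C6, C1, C5 and N8, and it shares N3 and N8 with the carbonyl ring. C6 is a ring methylene between N3 and C1. C1 holds its one hydrogen as a vinyl carbon. C5 is bonded to N8, to C1 and to the methylene linker of the chlorinated benzene ring. N8 has three single bonds, to N3, C5 and the carbonyl carbon.

The two levels differ in how the energy is computed, not in the structures: the geometries are those of B3LYP-D3(BJ)/def2-SVP; all energies are electronic energies in the gas phase; each reaction energy is taken between the separate, relaxed molecules of the two sides. From B3LYP-D3(BJ)/def2-SVP to B3LYP-D3(BJ)/def2-TZVP this step's reaction energy goes from -65.1 kcal/mol to -54.6 kcal/mol: a shift of +10.5 kcal/mol. Among the 448 steps counted for this class, the median shift is +9.2 kcal/mol and eight of ten fall between +8.2 kcal/mol and +10.2 kcal/mol; this step, one of those counted, lies over that span. As to a further step of the class, the estimate of the reaction energy at B3LYP-D3(BJ)/def2-TZVP is the value at B3LYP-D3(BJ)/def2-SVP plus 9.2 kcal/mol, give or take 1.0 kcal/mol (how far that span reaches from its median); that margin is on the change of level alone. On this step: -65.1 kcal/mol plus 9.2 kcal/mol gives -55.9 kcal/mol; at B3LYP-D3(BJ)/def2-TZVP the calculation gives -54.6 kcal/mol; the difference, 1.3 kcal/mol, is outside the margin; without the median shift the two values lie 10.5 kcal/mol apart.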